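Which bonds have to be broken and which made in the step `C[C:2]1=[CH:4][CH:10]=[C:9](c2ccccc2)[CH2:7][S:8](=O)(=O)[CH2:5]1>>C[C:2](/[CH:4]=[CH:10]\[C:9](c1ccccc1)=[CH2:7])=[CH2:5].O=[S:8]=O`? The step drawn here, read from left to right, is a cheletropic loss of sulfur dioxide from a 2,7-dihydrothiepine 1,1-dioxide to a hexa-1,3,5-triene whose middle double bond is cis along the chain. The bonds to break are C7-S8 and C5-S8, the two links of S8 to carbon, and no new bond joins two atoms that are apart in the reactant. The reactant is a ring of seven atoms, six carbons and one sulfur. Counted round the ring from S8, the atoms are C5, C2, C4, C10, C9 and C7. S8 carries two oxygen atoms, each doubly bonded, and its ring neighbours are the methylene carbons C5 and C7, each with two hydrogen atoms. C2 bears a methyl group, and C9 bears a phenyl group. C4 and C10 each carry one hydrogen atom. The two ring double bonds, C2-C4 and C9-C10, are separated by the single bond C4-C10. On loss of S8 the ring opens: C2-C5, C4-C10 and C7-C9 each rise to a double bond, while C2-C4 and C9-C10 each drop to a single bond. The product is an open chain of six carbons with C5 and C7 as its two methylene ends, each now bound to one carbon by a double bond. S8 departs with its two oxygen atoms as a separate molecule of sulfur dioxide. B3LYP-D3(BJ)/def2-SVP for energies, geometries and harmonic frequencies alike, an ideal gas at 298.15 K and 1 atm; in this class one molecule passes through the saddle point, and barriers count from the reactant at its lowest located minimum. A Gibbs free energy of activation adds to the electronic barrier the changes in zero-point energy, thermal enthalpy and, times minus the temperature, entropy. A correction of -4.4 kcal/mol leads from this step's barrier of 23.2 kcal/mol in electronic energy to 18.8 kcal/mol in free energy. In the 109 steps counted for this class the median correction is -4.0 kcal/mol, four in five from -4.7 kcal/mol to -3.1 kcal/mol; this step's correction lies inside that range. Taking 4.0 kcal/mol off the electronic barrier of each of these steps gave the one in free energy to within 0.9 kcal/mol in at least four cases in five: the margin to keep. What the median correction gives here, 19.2 kcal/mol, misses the computed 18.8 kcal/mol by 0.4 kcal/mol: inside the margin. B3LYP-D3(BJ)/def2-SVP puts this step's electronic barrier too low: on the same geometries ωB97M-V/def2-TZVP gives 39.6 kcal/mol.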